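Notes to self on an azide and an alkyne. Start with the drawing: `C[N:6]=[N+:7]=[N-:2].C[C:9]#[C:3]c1ccc(F)cc1>>C[n:6]1[n:7][n:2][c:3](-c2ccc(F)cc2)[c:9]1C`. On the azide, `C[N:6]=[N+:7]=[N-:2]`, N6 carries the methyl group and N2 is the bare end, with N7 between them. On the alkyne, C9 carries a methyl group and C3 carries the aryl ring. Two bonds form, N6-C9 and N2-C3, and a ring of five atoms closes. That is the 4-fluorophenyl member. The other member is the pentafluorophenyl one, with this alkyne: `C[C:9]#[C:3]c1c(F)c(F)c(F)c(F)c1F`. Nothing else differs. The group that changes sits right on C3, an atom that takes on a new bond, and the fluorines sit on the ring beyond it.

The forecaster reasoned that the azide would react through its highest occupied orbital. It reasoned that the barrier should drop as the alkyne became poorer in electrons. The forecaster thought that a single fluorine would leave the alkyne close to a plain aryl alkyne. It expected five fluorines to pull the empty orbital of the alkyne down and to make C3 a better target for N2, though its choice of carbon was probably mistaken, since an electron-poor ring on C3 tends to make the far carbon, C9, the electrophilic one. It expected the pentafluorophenyl member to have the lower barrier, and it guessed a size for the gap between the two.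

For the energies, here the level is ωB97M-V/def2-TZVP//B3LYP-D3(BJ)/def2-SVP in the gas phase, energies are told in electronic energy and a barrier is measured from the complex of the two partners, save where something else is named. The blind forecast that the pentafluorophenyl member would have the lower barrier holds: the barrier in electronic energy above the complex of the two partners at ωB97M-V/def2-TZVP//B3LYP-D3(BJ)/def2-SVP in the gas phase for the pentafluorophenyl member, 25.4 kcal/mol, is lower than that for the 4-fluorophenyl member, 26.7 kcal/mol. As for the size of the gap, the blind forecast of 2.5 kcal/mol for the gap by which the pentafluorophenyl member would lie below the other, both barriers taken in electronic energy above the complex of the two partners at ωB97M-V/def2-TZVP//B3LYP-D3(BJ)/def2-SVP in the gas phase, came out 1.2 kcal/mol too large, which counts as a hit. Written as one difference, the barrier in electronic energy above the complex of the two partners at ωB97M-V/def2-TZVP//B3LYP-D3(BJ)/def2-SVP in the gas phase of the 4-fluorophenyl member lies 1.3 kcal/mol above that of the pentafluorophenyl member.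

Now each transition state. Before the bonds, a note on terms: by bond order is meant the Wiberg bond order in the IAO basis, at B3LYP-D3(BJ)/def2-SVP. The group that changes stands on C3. The bond to look at now is N2-C3. The two members are about the same in the N2-C3 distance, the share of its change in bond order that N6-C9 has made and the share of its change in bond order that N2-C3 has made, all at the transition state. As for the place on the path, the transition state is early in both members.

The other new bond is N6-C9, on the other alkyne carbon, the one with the methyl group. Side by side, N6-C9 at the transition state of the 4-fluorophenyl member, 2.21 Å, is longer than that bond at the transition state of the pentafluorophenyl member, 2.15 Å. Within the 4-fluorophenyl member, N6-C9 at the transition state of the 4-fluorophenyl member, 2.21 Å, and N2-C3, 2.21 Å, are about the same. On the progress of its bonds, N2-C3 and N6-C9 are about equally far along at the transition state of the 4-fluorophenyl member. Within the pentafluorophenyl member, N6-C9 at the transition state of the pentafluorophenyl member, 2.15 Å, is shorter than N2-C3, 2.24 Å. Its bonds again: N6-C9 and N2-C3 are about equally far along at the transition state of the pentafluorophenyl member.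

The path ends at the ring, `Cc1c(-c2ccc(F)cc2)nnn1C` for the 4-fluorophenyl member and `Cc1c(-c2c(F)c(F)c(F)c(F)c2F)nnn1C` for the pentafluorophenyl member. For the two steps as a whole, the reaction energy in electronic energy between the minima at the two ends of the path at ωB97M-V/def2-TZVP//B3LYP-D3(BJ)/def2-SVP in the gas phase for the pentafluorophenyl member, -69.6 kcal/mol, and that for the 4-fluorophenyl member, -69.3 kcal/mol, are about the same. The method behind the geometries gives a 22.9 kcal/mol barrier in electronic energy above the complex of the two partners at B3LYP-D3(BJ)/def2-SVP in the gas phase for the 4-fluorophenyl member and a 22.5 kcal/mol barrier in electronic energy above the complex of the two partners at B3LYP-D3(BJ)/def2-SVP in the gas phase for the pentafluorophenyl member.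

Does the N6-C9 distance at the transition state go along with the barrier here?

In this pair the lower barrier in electronic energy above the complex of the two partners at ωB97M-V/def2-TZVP//B3LYP-D3(BJ)/def2-SVP in the gas phase goes with the shorter N6-C9 distance at the transition state.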